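The forecaster pictured a four-centre group exchange on seeing the two structures. Partner A is `C[C:7](N)=[O:3]`, which bears O3 and C7, and partner B is `[H]/N=[CH:1]/[NH:5]O`, which bears C1 and N5. C7 carries a double bond to O3, and in partner B a single bond joins C1 to N5. In the product C1 stands on O3 and N5 stands on C7. C7-N5 forms, O3-C1 forms, N5-C1 breaks and C7-O3 drops to a single bond, and the reacting atoms form a ring of four atoms at the transition state.

How costly should that exchange be? The forecaster reasoned that a four-membered ring would suffer from poor orbital overlap. The forecaster argued that two sigma bonds would have to rearrange at once in that ring. The barrier should therefore stand above what polar additions would cost.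

Which end of the path should the saddle point lean toward? The forecaster reasoned that C7 would lose the amino group's donation into the carbonyl on turning tetrahedral. The forecaster judged that the step would trade a strong carbonyl pi bond for two ordinary single bonds. An uphill step was expected, and that should push the transition state toward the product side. The transition state should be late.

What should the changing bonds look like there? A late structure would have the breaking N5-C1 bond stretched beyond its normal length. The forming O3-C1 bond should already be fairly short.

How high is the climb in the calculation? The level is ωB97M-V/def2-TZVP//B3LYP-D3(BJ)/def2-SVP in the gas phase and the energies are given in electronic energy, unless something else is named; a barrier is counted from the separated molecules. On the geometries optimised at B3LYP-D3(BJ)/def2-SVP, the saddle point's and those of the minima on both sides, the barrier in electronic energy above the separated molecules in the gas phase comes to 53.8 kcal/mol at B3LYP-D3(BJ)/def2-SVP, 52.9 kcal/mol at M06-2X/def2-TZVP and 52.9 kcal/mol at ωB97M-V/def2-TZVP. The blind forecast of 48.0 kcal/mol for the barrier in electronic energy above the separated molecules at ωB97M-V/def2-TZVP//B3LYP-D3(BJ)/def2-SVP in the gas phase lies 4.9 kcal/mol under the calculated value.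

What does it take to reach the saddle point? Each molecule has to change shape. The electronic distortion energy of partner A at B3LYP-D3(BJ)/def2-SVP in the gas phase, 34.8 kcal/mol, is smaller than that of partner B, 49.2 kcal/mol. The contact between the two shapes brings an electronic interaction energy of -30.1 kcal/mol between the two distorted partners at the transition state at B3LYP-D3(BJ)/def2-SVP in the gas phase.

Now the saddle point itself. For C7-N5, one of the two new bonds, the optimised structure has a C7-N5 distance of 1.61 Å at the transition state, and the path ends with a C7-N5 distance of 1.47 Å at the product end of the path. The bond to be broken has an N5-C1 distance of 1.36 Å at the reactant end of the path and an N5-C1 distance of 1.67 Å at the transition state. The forecast of 1.95 Å for N5-C1 is 0.28 Å longer than the calculated value. The new bond between O3 and C1 has an O3-C1 distance of 1.34 Å at the product end of the path and an O3-C1 distance of 1.64 Å at the transition state. The forecast of 1.85 Å for O3-C1 is 0.21 Å longer than the calculated value.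

Which way does charge move? By bond order is meant the Wiberg bond order in the IAO basis, by charge the IAO charge, at B3LYP-D3(BJ)/def2-SVP. The frontier orbitals offer two routes, and the gap from the HOMO of partner A to the LUMO of partner B at B3LYP-D3(BJ)/def2-SVP, 6.9 eV, is smaller than the gap from the HOMO of partner B to the LUMO of partner A at B3LYP-D3(BJ)/def2-SVP, 7.4 eV. At the saddle point, partner A has taken up 0.11 e of charge at the transition state, and partner B has given up 0.11 e of charge at the transition state. Within partner B, the atoms at the reacting bond carry a charge of 0.15 e on C1 at the reactant end of the path and a charge of 0.23 e on C1 at the transition state for C1. For N5 the values are a charge of -0.14 e on N5 at the reactant end of the path and a charge of -0.05 e on N5 at the transition state.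

How far has each bond come? The computed structure has a C7-N5 bond order of 0.73, an O3-C1 bond order of 0.61 and an N5-C1 bond order of 0.66. The carbonyl bond stands at a C7-O3 bond order of 1.03. C7-N5 has covered 76% of the way to its product bond order. O3-C1 has covered 55% of the way to its product bond order, and N5-C1 has covered 46% of the way to its product bond order. C7-N5 is further along than N5-C1 at the transition state, and along the path C7-N5 changes before N5-C1. On average the three forming and breaking bonds stand at 59% of their change in bond order at the transition state.

What remains is the shape of the whole path. The path runs in one stage, with a synchronicity of 0.86 at the transition state. The blind forecast that the transition state would be late does not hold: the transition state is central.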